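The groups on and next to the reacting atoms can be read directly from the step as drawn, `CO[C:3](=O)[CH-:1][N+:8](C)(C)[CH2:6][C:4](F)=[CH2:2]>>CO[C:3](=O)[C@H:1]([CH2:2][C:4](F)=[CH2:6])[N:8](C)C`. As drawn, from left to right, this step is a [2,3]-sigmatropic rearrangement of an allylic sulfonium or ammonium ylide.

C1 is the carbon with the formal negative charge. It bears one hydrogen, the carbonyl carbon C3 of a methyl ester group, and the nitrogen N8. N8 carries the formal positive charge, on the atom next to C1. Its other three substituents are two methyl groups and the methylene carbon C6. C6 is joined to C4, which bears a fluorine atom and is drawn with a double bond to the terminal methylene carbon C2. The fluorine thus stands on the middle carbon of the allylic group, whose ends are C6, attached to nitrogen, and C2, which bears two hydrogens. Along the chain through N8, C6 and C4, the atoms C1 and C2 are four bonds apart.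

Between the two sides, one new bond forms, C2-C1, and one bond breaks, C6-N8. C4-C6 rises to a double bond, and C2-C4 drops to a single bond. The two sides are isomers, and the ester group is drawn the same on both.

In the product, `[CH2:6]=[C:4](F)[CH2:2][C@@H:1]([C:3](=O)OC)[N:8](C)C`, C1 has lost its formal charge and now bears the methylene carbon C2, and it is drawn as a stereocentre of one configuration. N8 is a neutral tertiary amine nitrogen. The fluorine-bearing C4 now has its double bond to the terminal methylene carbon C6.

Electronic energies in the gas phase, barriers from the reactant at its lowest located minimum; both levels on geometries from B3LYP-D3(BJ)/def2-SVP. 16.3 kcal/mol at M06-2X/def2-TZVP, 16.9 kcal/mol at ωB97M-V/def2-TZVP: this step's barrier moves by +0.6 kcal/mol between the two. That move has a median of +1.0 kcal/mol in its class (31 steps computed alike) and runs from +0.5 kcal/mol to +1.5 kcal/mol in eight of ten: this step lies inside that span. Add the class's median to a barrier at M06-2X/def2-TZVP: in eight of ten or more of these steps the sum lay within 0.5 kcal/mol of the barrier at ωB97M-V/def2-TZVP; on a next step of the class allow for as much. For this step too the sum came within the allowance: 17.3 kcal/mol, 0.4 kcal/mol from its barrier at ωB97M-V/def2-TZVP; with nothing added the two barriers lie 0.6 kcal/mol apart; this step is one of the 31 steps counted.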